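Two bonds have to be made in `CC(=O)[N-:2][N+:1](C)=[CH2:8].CC[C:4]#[CH:7]>>CC[C:4]1=[CH:7][N:2](C(C)=O)[N:1](C)[CH2:8]1`: C8-C4 and N2-C7. The step drawn here, read from left to right, is a 1,3-dipolar cycloaddition of an azomethine imine to an alkyne. The azomethine imine `[CH2:8]=[N+:1](C)[N-:2]C(C)=O` is a chain of three atoms, C8, N1 and N2. C8 is a methylene end, joined to N1 by a double bond. N1 stands in the middle of the chain, bears a methyl group and carries a formal positive charge. N2 is joined to N1 by a single bond, bears an acetyl group through that group's carbonyl carbon and carries a formal negative charge. The alkyne `[CH:7]#[C:4]CC` is a terminal one. C7 is its end carbon and bears one hydrogen, while C4 is its inner carbon and bears an ethyl group. C4 and C7 are joined by a triple bond as drawn. Each end of the three-atom chain takes one alkyne carbon: the methylene carbon C8 bonds to the ethyl-bearing C4, and the acylated nitrogen N2 bonds to the hydrogen-bearing C7. In the same step, C8-N1 drops to a single bond, and C4-C7 is drawn as a double bond on the product side. The product `CC[C:4]1=[CH:7][N:2](C(C)=O)[N:1](C)[CH2:8]1` contains a new five-membered ring of C4, C7, N2, N1 and C8, and it shows no formal charges. C8 is now a ring methylene between N1 and C4, C4 keeps its ethyl group, and C7 keeps its hydrogen and is bonded to N2, which keeps its acetyl group. In this class two molecules meet at the saddle point; level, geometries and harmonic frequencies: B3LYP-D3(BJ)/def2-SVP, gas phase; both barriers count from the separated molecules. Zero-point energy is what a molecule's vibrations keep at absolute zero; a barrier takes in its change from starting point to saddle point. 9.1 kcal/mol in electronic energy, 10.1 kcal/mol with zero-point energy: a correction of +1.0 kcal/mol. 54 reactions counted for the class: a median correction of +1.0 kcal/mol, four in five between +0.7 kcal/mol and +1.2 kcal/mol. What to try on a further reaction of the class: add 1.0 kcal/mol, allow a margin of 0.3 kcal/mol; at least four cases in five stayed inside that. Here: 10.1 kcal/mol by the sum, 10.1 kcal/mol by the calculation: 0.0 kcal/mol apart, inside the margin.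

How often such an estimate holds was counted on some computed cases of the class; for further cases it may hold less often.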